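`C/[N:6]=[C:2](\C)[CH-:9][N+:3]#[C:4]c1cccc(C(F)(F)F)c1`

A methyl group sits on N6, another methyl group sits on C2, a phenyl ring carrying a trifluoromethyl group at its meta position sits on C4, and C9 carries one hydrogen: `C/[N:6]=[C:2](\C)[CH-:9][N+:3]#[C:4]c1cccc(C(F)(F)F)c1>>C[n:6]1[c:2](C)[cH:9][n:3][c:4]1-c1cccc(C(F)(F)F)c1`. The step drawn here, read from left to right, is a ring closure of a C-imidoyl nitrile ylide to an imidazole.

What is the reactant? It is an open chain of five atoms in the order N6, C2, C9, N3, C4. N6 is double-bonded to C2, and C2 is single-bonded to C9. C9 bears the formal negative charge and is single-bonded to N3. N3 bears the formal positive charge and is triple-bonded to C4. N6 and C4 stand at the two ends of the chain, with no bond between them.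

What is the product? It is a neutral imidazole, a five-membered ring with two nitrogens. In it, N6 is bonded to three carbons: C2, C4 and its methyl carbon. C4 stands between N3 and N6.

Which bond forms? C4-N6 forms, and it is the one new bond of the step.

What becomes of the formal charges? Neither C9 nor N3 bears one in the product.

The barriers told here are electronic energies, all at B3LYP-D3(BJ)/def2-SVP; no structure was relaxed in a solvent model: each such model acts on the gas-phase geometries as they are; barriers are heights above the reactant at its lowest located minimum. This step's barrier is 1.1 kcal/mol in the gas phase and 1.4 kcal/mol in a conductor-like polarizable continuum model of toluene; the shift with the change of medium is +0.3 kcal/mol. Taking the 64 counted steps of the class together, the shift of the barrier has +0.5 kcal/mol as its median and +0.2 kcal/mol to +0.8 kcal/mol as the span of eight in ten; this step, itself counted, lies within that span. When a further step of the class is taken up, add 0.5 kcal/mol to its barrier in the gas phase to estimate the one in the conductor-like model of toluene, the margin being 0.3 kcal/mol, the farthest that the span runs from its median; the margin takes up the spread of the shift: how near a continuum model comes to a real solvent is another matter; at 0.3 kcal/mol the margin is over half of the median's 0.5 kcal/mol: the rule says which way the barrier shifts rather than how far. This step's barrier by the rule is 1.1 kcal/mol plus 0.5 kcal/mol, which is 1.6 kcal/mol; computed in the conductor-like model of toluene, the barrier is 1.4 kcal/mol, and that leaves 0.2 kcal/mol, inside the margin; with nothing added the gap would be 0.3 kcal/mol.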